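Which bonds change in the step `FC(F)(F)c1cccc([CH2:9][OH:7])c1.C/[CH:6]=[N:8]/C>>FC(F)(F)c1cccc([CH:9]=[O:7])c1.C[CH2:6][NH:8]C`, what barrier does the calculation give for it, and what margin belongs on a further step of its class?

In the alcohol `[OH:7][CH2:9]c1cccc(C(F)(F)F)c1`, C9 carries the hydroxyl oxygen O7 with its hydrogen H7, the hydrogen H9, a second hydrogen and a six-membered benzene ring; the ring bears a trifluoromethyl group, and one ring carbon lies between the carbon holding that group and the carbon holding C9. In the imine `C/[CH:6]=[N:8]/C`, C6 carries a methyl group and one hydrogen and is double-bonded to N8, which carries a methyl group.

The step drawn here, read from left to right, is an uncatalysed transfer of two hydrogens from an alcohol to an imine.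

Each hydrogen leaves its own heavy atom for a different atom of the imine. The H9-C9 bond breaks and the H9-C6 bond forms, while the O7-H7 bond breaks and the H7-N8 bond forms. The C9-O7 bond rises to a double bond, and the alcohol becomes the aldehyde `[O:7]=[CH:9]c1cccc(C(F)(F)F)c1`, in which C9 bears one hydrogen. The C6-N8 bond drops to a single bond, and the imine becomes the secondary amine `C[CH2:6][NH:8]C`: C6 is now a methylene carbon between its methyl group and N8, and N8 carries the former H7, a methyl group and C6.

The zero of every barrier is the separated molecules; every structure stays as optimised in the gas phase; a solvent model changes the energy alone; all barriers rest on electronic energies from B3LYP-D3(BJ)/def2-SVP. From the gas phase to a conductor-like polarizable continuum model of acetonitrile this step's barrier goes from 15.9 kcal/mol to 17.3 kcal/mol; the shift with the change of medium is +1.4 kcal/mol. Across the 167 steps counted in this class, the median shift of the barrier is +1.3 kcal/mol; eight of ten lie between +0.6 kcal/mol and +1.9 kcal/mol; this step, itself counted, lies within that span. For a further step that belongs to this class, add 1.3 kcal/mol to the value in the gas phase, and the result estimates that step's barrier in the conductor-like model of acetonitrile; the margin on that is 0.7 kcal/mol, the farthest that the span runs from its median; what the margin covers is the shift's spread among the counted steps, not a model's error; at 0.7 kcal/mol the margin is over half of the median's 1.3 kcal/mol: the rule says which way the barrier shifts rather than how far. On the present step 15.9 kcal/mol plus 1.3 kcal/mol comes out at 17.2 kcal/mol, beside 17.3 kcal/mol computed in the conductor-like model of acetonitrile, so that 0.1 kcal/mol lies between the two, inside the margin; with nothing added the gap would be 1.4 kcal/mol. B3LYP-D3(BJ)/def2-SVP puts this step's gas-phase barrier too low: on the same geometries ωB97M-V/def2-TZVP gives 26.3 kcal/mol.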